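Two bonds have to be made and two broken in `[H]/N=[CH:8]\[CH3:5].C[CH:7]=[CH2:2]>>N=[C:8]=[CH2:5].C[CH2:7][CH3:2]`: H8-C7 and H5-C2 form, C8-H8 and C5-H5 break. What is called its class here: steps of two public data sets, computed anew, whose bonds form, break and change in order between the same elements and in the same pattern as this one's. One reactant, `[H]/N=[CH:8]\[CH3:5]`, is ethanimine. Its carbon C8 carries the doubly bonded nitrogen, the hydrogen H8 and the methyl carbon C5. The nitrogen has one hydrogen of its own, which stands outside the reacting atoms. C5 carries H5 and two further hydrogens, and these two also stay where they are. The other reactant, `[CH2:2]=[CH:7]C`, is propene, whose double bond joins C7 and C2. C7 carries a methyl group and one hydrogen, and C2 is the methylene end with two hydrogens. Of the four carbons that react, C8 alone bears a heteroatom. All the species are neutral as drawn, and two molecules enter and two leave. The hydrogens H8 and H5 sit on neighbouring carbons of the imine and pass to neighbouring carbons of the alkene: H8 from C8 to C7, H5 from C5 to C2. No bond joins a carbon of one reactant to a carbon of the other. In the same step, C5-C8 rises to a double bond and C7-C2 drops to a single bond. The ring of the reacting atoms at the saddle point has six atoms: H8, C8, C5, H5, C2 and C7. The products are `[CH2:5]=[C:8]=N`, a ketenimine in which C8 bears two double bonds, one to nitrogen and one to C5, and no hydrogen, and `C[CH2:7][CH3:2]`, propane, in which C7 bears two hydrogens and C2 bears three. Geometries from B3LYP-D3(BJ)/def2-SVP; on them electronic energies in the gas phase, barriers from the separated molecules. This step's barrier is 61.7 kcal/mol at M06-2X/def2-TZVP and 62.5 kcal/mol at ωB97M-V/def2-TZVP: it moves by +0.8 kcal/mol. Of its class 71 steps are computed alike: for them that move has a median of +0.4 kcal/mol, and eight of ten lie between -0.2 kcal/mol and +1.1 kcal/mol: this step lies inside that span. A small median move, +0.4 kcal/mol: what counts on a next step of this class computed alike is the allowance, 0.7 kcal/mol around the barrier at M06-2X/def2-TZVP with the median added: it held in eight of ten or more of these steps. For this step the sum is 62.1 kcal/mol and the barrier at ωB97M-V/def2-TZVP 62.5 kcal/mol: 0.4 kcal/mol apart, within the allowance; taken as it is, the barrier at M06-2X/def2-TZVP misses that at ωB97M-V/def2-TZVP by 0.8 kcal/mol; this step is one of the 71 steps counted.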